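`CCC(=O)[N-:7][N+:1](C)=[CH2:5].OC[C:2]#[CH:4]`

A propanoyl group sits on the anionic nitrogen N7 of `CCC(=O)[N-:7][N+:1](C)=[CH2:5]`, next to the cationic nitrogen N1, which bears a methyl group and is double-bonded to the methylene carbon C5. In propargyl alcohol, `OC[C:2]#[CH:4]`, a hydroxymethyl group sits on the alkyne carbon C2, and the alkyne carbon C4 bears one hydrogen. The product as drawn is `CCC(=O)[N:7]1[N:1](C)[CH2:5][CH:4]=[C:2]1CO`. As drawn, from left to right, this step is a 1,3-dipolar cycloaddition of an azomethine imine to an alkyne. The product is a neutral five-membered ring of N7, N1, C5, C4 and C2, in that sequence. Two bonds form. C5-C4 is new and links the methylene carbon to the alkyne carbon that bears the hydrogen. N7-C2 is new as well and links the acylated nitrogen to the carbon with the hydroxymethyl group. C5-N1 drops to a single bond. Between C4 and C2, the triple bond of the alcohol appears as a double bond in the ring. No bond between labelled atoms breaks as drawn. The formal charges on N7 and N1 are absent from the product. A reaction energy is the difference between the separate, relaxed molecules of the two sides; electronic energies in the gas phase are used throughout; the geometries come from B3LYP-D3(BJ)/def2-SVP and stay the same at both levels. For this step the calculation gives a reaction energy of -66.1 kcal/mol at M06-2X/def2-TZVP and of -69.2 kcal/mol at ωB97M-V/def2-TZVP: a shift of -3.1 kcal/mol. Over 137 counted steps of this class, the same change of level shifts the reaction energy by -3.2 kcal/mol in the median, by -4.0 kcal/mol to -2.5 kcal/mol in eight of ten; this step, one of those counted, lies inside that span. On a further step of the class, the reaction energy at ωB97M-V/def2-TZVP is estimated as the one at M06-2X/def2-TZVP less 3.2 kcal/mol; the margin is 0.8 kcal/mol, as far as that span reaches from the median; such a margin covers the move from one level to the other and says nothing of the error left at the second. This step by the rule: -66.1 kcal/mol less 3.2 kcal/mol comes to -69.3 kcal/mol, where ωB97M-V/def2-TZVP gives -69.2 kcal/mol, a gap of 0.1 kcal/mol, inside the margin.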